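`CCC(=O)c1cc[c:6]([O:8][C:1](SC)=[S:5])cc1>>CCC(=O)c1cc[c:6]([S:5][C:1](SC)=[O:8])cc1`

`CS[C:1](=[S:5])[O:8][c:6]1ccccc1>>CS[C:1]([S:5][c:6]1ccccc1)=[O:8]`

The two reactions drawn here belong to one class: read from left to right, each is a 1,3 shift of an aryl group from oxygen to sulfur in O-aryl thiono compounds.

The single change between the two structures: the ring carbon opposite C6 carries a propanoyl group in the propanoyl member and a hydrogen in the hydrogen member. The rest of the two drawings is identical.

What each reactant is: a central carbon, C1, with three neighbours. These are a sulfur bearing a methyl group, S5 joined by a double bond, and O8 joined by a single bond. O8 is also bonded to the ring carbon C6. The propanoyl group is a ketone unit, with its carbonyl carbon bonded to the ring and carrying an ethyl chain.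

Bonds, for both reactions: C6-S5 forms and C6-O8 breaks. O8-C1 rises to a double bond and C1-S5 drops to a single bond.

Where the group sits: on none of the atoms C1, S5, O8 or C6, and on neither ring neighbour of C6. It is further off, three ring bonds from C6. None of its atoms is in a bond that forms or breaks.

Products: in each, C1 is a carbonyl carbon with O8 as its oxygen and two sulfurs on it, the methyl-bearing one and S5. S5 now links C1 to the ring at C6. The propanoyl member's product keeps its ketone unit, and the hydrogen member's product has a plain phenyl ring on S5.

Both media use one set of geometries, optimised in the gas phase; gaps of 1.0 kcal/mol or less are left uncalled; either member's barrier starts from the reactant at its lowest located minimum; every barrier below is an electronic energy at B3LYP-D3(BJ)/def2-SVP.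

The barriers in the gas phase are 38.5 kcal/mol for the propanoyl member and 40.4 kcal/mol for the hydrogen member, a gap of 1.9 kcal/mol with the propanoyl member as the lower.

The propanoyl member comes to a barrier of 38.8 kcal/mol in a conductor-like polarizable continuum model of toluene, the hydrogen member to one of 40.9 kcal/mol: the propanoyl member has the lower barrier, by 2.1 kcal/mol.

The barriers move by +0.3 kcal/mol for the propanoyl member and by +0.5 kcal/mol for the hydrogen member between the gas phase and the conductor-like model of toluene; the gap, the hydrogen member's barrier less the propanoyl member's, goes from +1.9 kcal/mol to +2.1 kcal/mol: a move of 0.2 kcal/mol.

Over 160 counted pairs, made of 145 reactions of this class, the same change of medium moves a barrier by 0.2 kcal/mol in the median and a pair's gap by 0.1 kcal/mol, sizes without sign; eight of ten gaps move by 0.3 kcal/mol or less; of the 41 pairs whose gap is called in the gas phase, the order in the conductor-like model of toluene is the same in 33, the reverse in none and too close to call in 8; this pair is among those counted.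

With a further pair of the class in view, the gap in the gas phase carries over to the conductor-like model of toluene as it is, within 0.3 kcal/mol in eight cases of ten; a barrier by itself moves by 0.2 kcal/mol in the median, at least twice as far as a gap (0.1 kcal/mol); these numbers are on the change of medium alone, not on how true the continuum model is.

The gap of this pair moves by 0.2 kcal/mol, which lies within the 0.3 kcal/mol that covers eight cases of ten; the propanoyl member has the lower barrier in the gas phase and in the conductor-like model of toluene alike: the order holds.

How often such an estimate holds was counted on some computed cases of the class; for further cases it may hold less often.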